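Which bonds have to be made and changed in `C[c:9]1[cH:8][cH:1]c(=O)o[cH:6]1.c1coc([C:7]#[CH:2])c1>>C[C:9]1=[CH:8][C@@H:1]2C(=O)O[C@H:6]1[C:7](c1ccco1)=[CH:2]2`, and what does each reacting atom bear on either side of the arrow?

The step drawn here, read from left to right, is a Diels-Alder reaction of a 2-pyrone with an alkyne.

The bonds to be made are C1-C2 and C6-C7. Four bonds stay in place and change their order: C1-C8 drops to a single bond, C9-C6 drops to a single bond, C8-C9 rises to a double bond, and the triple bond C2-C7 becomes a double bond. Breaking is marked for none of the bonds as drawn.

The pyrone `C[c:9]1[cH:8][cH:1]c(=O)o[cH:6]1` is a six-membered ring of five carbons and one oxygen. C9 carries the methyl group, and C8 and C1 each carry a hydrogen. C1 is bonded to the carbonyl carbon of the ring ester, the ring oxygen of that ester is bonded to C6, and C6, which carries a hydrogen, is bonded to C9. Two double bonds stand in this ring as drawn, C1-C8 and C9-C6, joined through C8-C9.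

The alkyne `c1coc([C:7]#[CH:2])c1` has C2 as its terminal carbon, with a hydrogen, and C7 as the carbon that carries the furan ring, attached through the furan carbon next to the furan oxygen. Outside the six reacting atoms, the methyl group, the ester group and the furan ring stand unchanged on both sides of the arrow.

In the product `C[C:9]1=[CH:8][C@@H:1]2C(=O)O[C@H:6]1[C:7](c1ccco1)=[CH:2]2` a new six-membered ring of carbons runs through C1, C2, C7, C6, C9 and C8, and the ester group bridges C1 and C6 across it. C1 now bears a hydrogen, the carbonyl carbon, C8 and C2; C6 now bears a hydrogen, the ring oxygen, C9 and C7. These two atoms are the stereocentres of the product as drawn.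

Both barriers count from the separated molecules, at B3LYP-D3(BJ)/def2-SVP, with geometries and harmonic frequencies of that level, as ideal gases at 298.15 K and 1 atm each; in this class two molecules meet at the saddle point. A Gibbs free energy of activation adds to the electronic barrier the changes in zero-point energy, thermal enthalpy and, times minus the temperature, entropy. In electronic energy 16.4 kcal/mol, in free energy 29.7 kcal/mol: this reaction's correction comes to +13.3 kcal/mol. The entropy term alone comes to +13.0 kcal/mol: at the saddle point two molecules move as one unit, and free motion has turned into vibration. 157 reactions of the class are counted: their median correction is +13.5 kcal/mol, and four of five run from +12.4 kcal/mol to +14.8 kcal/mol; here it lies inside that range. Among these reactions a correction of +13.5 kcal/mol brought the electronic barrier to the one in free energy, within a margin of 1.3 kcal/mol, in at least four cases in five. Here: 29.9 kcal/mol by the sum, 29.7 kcal/mol by the calculation: 0.2 kcal/mol apart, inside the margin.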